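The groups on and next to the reacting atoms can be read off the reaction as drawn: `[CH:1]#[N+:2][NH-:3].CN(C)C(=O)[C:8](C)=[CH2:6]>>CN(C)C(=O)[C@:8]1(C)[CH:1]=[N:2][NH:3][CH2:6]1`. As drawn, from left to right, this step is a 1,3-dipolar cycloaddition of a nitrile imine to an alkene. The nitrile imine `[CH:1]#[N+:2][NH-:3]` is a chain of three atoms with a hydrogen on each end. C1 carries one hydrogen and is joined to N2 by a triple bond; N2 bears the formal positive charge and has no further substituent; N3 bears the formal negative charge and one hydrogen. The alkene `CN(C)C(=O)[C:8](C)=[CH2:6]` has two unlike ends. C6 is a methylene end, carrying two hydrogens. C8 carries no hydrogen: its substituents are a methyl group and the carbonyl carbon of a dimethylamide group, whose nitrogen holds two methyl groups. The carbonyl carbon is thus bonded directly to C8 and stands two bonds away from C6. Two bonds form, each joining one end of the chain to one end of the alkene. C1-C8 forms between the carbon end of the chain and the substituted alkene carbon, and N3-C6 forms between the nitrogen end of the chain and the methylene end. C1-N2 drops to a double bond, and C8-C6 drops to a single bond. Every atom of both molecules stays in the product `CN(C)C(=O)[C@:8]1(C)[CH:1]=[N:2][NH:3][CH2:6]1`, which is a new five-membered ring of C8, C1, N2, N3 and C6 with no formal charges. In it, C1 bears its hydrogen and a double bond to N2, N3 bears its hydrogen, and C6 is a ring methylene. C8 now has four carbon neighbours and is drawn with a defined configuration. In this class two molecules meet at the saddle point; level, geometries and harmonic frequencies: B3LYP-D3(BJ)/def2-SVP, gas phase; both barriers count from the separated molecules. Zero-point energy is what a molecule's vibrations keep at absolute zero; a barrier takes in its change from starting point to saddle point. The barrier goes from 4.4 kcal/mol in electronic energy to 6.0 kcal/mol with zero-point energy: by +1.6 kcal/mol. Four in five of 176 counted reactions of the class show a correction from +0.8 kcal/mol to +1.6 kcal/mol, median +1.4 kcal/mol. Adding 1.4 kcal/mol to the electronic barrier of each of these reactions gave the one with zero-point energy to within 0.6 kcal/mol in at least four cases in five: the margin to keep. Here: 5.8 kcal/mol by the sum, 6.0 kcal/mol by the calculation: 0.2 kcal/mol apart, inside the margin.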